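`COC(OC)[C@H:8]1[C:4](=O)[CH:9]=[C:6]1c1ccccc1`

Start with the drawing, as a note to myself. C8 carries a dimethoxymethyl group and one hydrogen, and it is a stereocentre as drawn. The carbon of that group is attached directly to C8 and holds two methoxy groups and one hydrogen. One neighbour of C8, C6, carries a phenyl group, and its other neighbour, C4, is the carbonyl carbon. C9 lies between C4 and C6 and carries one hydrogen. The step as drawn: `COC(OC)[C@H:8]1[C:4](=O)[CH:9]=[C:6]1c1ccccc1>>COC(OC)/[CH:8]=[C:6](/c1ccccc1)[CH:9]=[C:4]=O`. As drawn, from left to right, this step is an electrocyclic ring opening of a cyclobutenone to a vinylketene.

The central ring of the reactant has four carbon atoms, with a ketone group and one double bond in it. That double bond lies between C9 and C6. One bond breaks: C4-C8, the single bond between the carbonyl carbon and the carbon with the dimethoxymethyl group. C9-C6 drops to a single bond. C6-C8 rises to a double bond. C4-C9 rises to a double bond. The product is an open chain of those four carbons, with C8 at one end and C4 at the other. C4 has double bonds to C9 and to oxygen. C8 is an alkene carbon in the product, and its stereocentre is gone. The C6-C8 double bond is drawn with the dimethoxymethyl group cis to C9 and trans to the phenyl group.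

One level serves throughout, B3LYP-D3(BJ)/def2-SVP, and the energies are electronic; the structures are the gas-phase ones throughout, and a solvent model is laid on them in single-point calculations; a barrier is counted from the reactant at its lowest located minimum. For this step the calculation gives a barrier of 28.8 kcal/mol in the gas phase and of 30.4 kcal/mol in a conductor-like polarizable continuum model of acetonitrile; that makes a shift of +1.6 kcal/mol. Looking at all 919 counted steps of this class, the median shift of the barrier is +1.4 kcal/mol; eight of ten lie between +0.4 kcal/mol and +2.1 kcal/mol; this step, itself counted, lies within that span. As for a further step of this class, add 1.4 kcal/mol to the value in the gas phase, and the result estimates that step's barrier in the conductor-like model of acetonitrile, the margin being 1.0 kcal/mol (so far does the span reach from its median); that margin is on the change of medium alone; the margin of this class is larger than half of its median shift (1.0 kcal/mol against 1.4 kcal/mol): in eight of ten counted steps the barrier shifts the same way, by +0.4 kcal/mol at one end and +2.1 kcal/mol at the other. On the present step 28.8 kcal/mol plus 1.4 kcal/mol comes out at 30.2 kcal/mol; computed in the conductor-like model of acetonitrile, the barrier is 30.4 kcal/mol, a distance of 0.2 kcal/mol, inside the margin; without the 1.4 kcal/mol of the rule the gap is 1.6 kcal/mol.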